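Begin at the reactant end of the path, before any bond has started to change, and read the reaction as drawn: `CCC[C:9]#[N+:3][S-:8].CS[C:6](C)=[CH2:1]>>CCC[C:9]1=[N:3][S:8][CH2:1][C@@:6]1(C)SC`. The step drawn here, read from left to right, is a 1,3-dipolar cycloaddition of a nitrile sulfide to an alkene.

What do you have at this end? Two molecules. One is the nitrile sulfide, `CCC[C:9]#[N+:3][S-:8]`, and its reacting part is a chain of three atoms: C9, N3 and S8. C9 is tied to N3 by a triple bond. N3 carries a positive formal charge. S8 stands at the end of the chain, is bonded to N3 alone and carries a negative formal charge. The other molecule is the alkene, `[CH2:1]=[C:6](C)SC`, with a double bond between C6 and C1.

What do the reacting atoms bear? C9 bears a straight propyl group, its one substituent. N3 and S8 bear no group at all. C6 is the substituted end of the alkene: it carries a methyl group and a methylthio group, and the sulfur of that group is bonded directly to C6. C1 is a plain methylene end with two hydrogens.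

Which bonds have to appear? Look at the ends of the two reacting parts. C9 and S8 are the ends of the chain, C6 and C1 the ends of the double bond. C9 pairs with C6, so C9-C6 forms. S8 pairs with C1, so S8-C1 forms. Those are the two bonds that form, and no bond breaks as drawn.

And the multiple bonds you started with? C9-N3 drops to a double bond. C6-C1 drops to a single bond. The two formal charges of the nitrile sulfide are gone from the drawn product.

Now walk round that product, `CCC[C:9]1=[N:3][S:8][CH2:1][C@@:6]1(C)SC`. It is a five-membered ring with one nitrogen, one sulfur and three carbons. Start at C9, go by the double bond to N3, then on to S8, to C1, to C6 and back to C9. The propyl group stays on C9. C6 now has four different neighbours: the methyl group, the methylthio group, C1 and C9. It is a stereocentre, drawn with one configuration. C1 is a methylene group between S8 and C6.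

Counted from the complex of the two partners, the energies are electronic, at B3LYP-D3(BJ)/def2-SVP in the gas phase; how far a bond has come is measured by the share made of its change in Wiberg bond order from end to end of the path. The barrier comes to 16.0 kcal/mol, the reaction energy to -30.6 kcal/mol. The saddle point has C9-C6 at 2.28 Å (bond order 0.28) and S8-C1 at 2.63 Å (bond order 0.32). 30%: so far, on the mean, the two forming bonds have come at the saddle point; over 410 steps of the class, computed alike, the median is 27%, and the middle eight tenths run from 22% to 32%: this step lies inside that span. These steps split at their median reaction energy, -33.6 kcal/mol: the more downhill half has its saddle points at a median of 26%, the other half at 29%: in this class the bonds have come less far at the saddle points of the more downhill steps; this step is of the less downhill half. Three classes computed alike, in the order of their median reaction energies, each with that median and with the median of how far the bonds have come at its saddle points: this step's own class, 410 steps: -33.6 kcal/mol, 27%; 120 steps of the kind a propargyl Claisen-type [3,3]-sigmatropic rearrangement to an allene: -24.9 kcal/mol, 38%; 42 steps of the kind a Chugaev elimination: +2.6 kcal/mol, 45%. Within 5 points of the median of this step's class: there lie eight of ten or more of its steps, and so much a next step of the class has to allow for; less far the more downhill that next step is. On the same geometries the more reliable ωB97M-V/def2-TZVP gives this step a reaction energy of -39.5 kcal/mol. At ωB97M-V/def2-TZVP the median reaction energy for this step's class would be about -44 kcal/mol in place of -33.6 kcal/mol.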